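Student: How do this azide and this alkyne become one ring, and where along the way does the transition state lie?

Tutor: Let us begin with the drawing and read it slowly: `CC(C)[N:9]=[N+:3]=[N-:2].Fc1cc(F)cc(C[C:4]#[CH:6])c1>>CC(C)[n:9]1[n:3][n:2][c:4](Cc2cc(F)cc(F)c2)[cH:6]1`. On the azide, N9 carries the isopropyl group and is joined to N3, the middle nitrogen with the formal plus charge. N2 stands at the outer end with the formal minus charge. On the alkyne, C6 is the terminal carbon and carries a hydrogen. C4 carries a methylene group, and that methylene links it to a benzene ring with two fluorine atoms, each meta to the methylene.

Now compare the two sides of the drawing. Two bonds form, N9-C6 and N2-C4. The drawn product holds a five-membered ring of three nitrogens and two carbons. Around that ring the atoms run N9, N3, N2, C4, C6 and back to N9. The isopropyl group stays on N9, the hydrogen stays on C6, and the methylene group stays on C4. C6 stands between N9 and C4, the two ring atoms that carry groups. C6-C4 is a triple bond on the left of the drawing and a ring bond on the right. N3-N2 is drawn double on the left and is a ring bond on the right.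

The step drawn here, read from left to right, is a 1,3-dipolar cycloaddition of an azide to an alkyne.

Two conventions come next, and then we can walk along the path. Energies are given in electronic energy at B3LYP-D3(BJ)/def2-SVP in the gas phase and a barrier is counted from the complex of the two partners, unless something else is named. Also, bond orders are Wiberg bond orders in the IAO basis.

We now set out from the reactant end. The pairs to watch are N9 with C6 and N2 with C4. Once 3% of the stretch of the path in which the bonds change lies behind, the electronic energy at B3LYP-D3(BJ)/def2-SVP in the gas phase has come to 14.8 kcal/mol above the complex of the two partners; N9-C6 measures 2.41 Å (bond order 0.09), N2-C4 measures 2.53 Å (0.07).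

Where does the transition state lie? 29% of the stretch of the path in which the bonds change lies before the transition state.

How high does it stand? The calculation gives a barrier of 20.6 kcal/mol above the complex of the two partners, in electronic energy at B3LYP-D3(BJ)/def2-SVP in the gas phase. Beside it stands a barrier of 24.1 kcal/mol above the complex of the two partners, in electronic energy at ωB97M-V/def2-TZVP//B3LYP-D3(BJ)/def2-SVP in the gas phase.

And how far have the bond changes come there? Judged by how far the bond changes have come at the transition state, 22% on average (under 40% early, over 60% late), the transition state is early; the per cent of the stretch says where it lies on the way, which is another measure.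

The path has a single stage.

Now return to N9-C6 and N2-C4. Once 77% of the stretch of the path in which the bonds change lies behind, the electronic energy at B3LYP-D3(BJ)/def2-SVP in the gas phase has come to 22.7 kcal/mol below the complex of the two partners; N9-C6 measures 1.69 Å (bond order 0.94), N2-C4 measures 1.62 Å (0.99).

The point at 77% of that stretch is not the path's end: its energy stands 46.7 kcal/mol above the minimum at the product end of the path. The step comes with a reaction energy that comes to -69.4 kcal/mol between the minima at the two ends of the path, in electronic energy at B3LYP-D3(BJ)/def2-SVP in the gas phase.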